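`N#Cc1ccc([C:3]2([C:7](=O)[N:1]=[N+:2]=[N-:4])CC2)cc1`

Start with what sits on the reacting atoms. C3 is a ring carbon with four carbon neighbours and no hydrogen: two methylene carbons of its own ring, the ipso carbon of a benzene ring, and C7. The benzene ring carries a cyano group para to C3. C7 is a carbonyl carbon, so its neighbours are its oxygen, C3 and N1. N1 opens the azide chain, which runs N1, N2, N4 in a row, with the formal plus charge on N2 and the formal minus charge on N4. The ring itself is a cyclopropane, three carbons in all. Note for later: the whole molecule with its labels is `N#Cc1ccc([C:3]2([C:7](=O)[N:1]=[N+:2]=[N-:4])CC2)cc1`, and every atom that changes a bond lies in the stretch from C3 out to N4.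

Now the change, as drawn: `N#Cc1ccc([C:3]2([C:7](=O)[N:1]=[N+:2]=[N-:4])CC2)cc1>>N#Cc1ccc([C:3]2([N:1]=[C:7]=O)CC2)cc1.[N:2]#[N:4]`. In the same step, C3-N1 forms, C3-C7 breaks and N1-N2 breaks. C7-N1 rises to a double bond, and N2-N4 rises to a triple bond.

Two molecules come out. One is `[N:2]#[N:4]`, dinitrogen, built from N2 and N4. The other is `N#Cc1ccc([C:3]2([N:1]=[C:7]=O)CC2)cc1`, an isocyanate: N1 now stands between C3 and C7, and C7 keeps its oxygen at the end of the chain. The cyclopropane stays intact around C3, both methylene groups in place. The benzene ring also stays on C3, with the cyano group still para and untouched. So C3 is still a ring carbon with four neighbours, three of them unchanged, and the fourth is now a nitrogen.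

A card of this reaction's class is counted over 58 reactions that we have computed ourselves, each with a path that joins its two ends; each is, as drawn, a Curtius rearrangement; all of them start from an acyl azide in which a tertiary carbon shifts (Curtius); the card was counted without this reaction, of which the same holds. At ωB97M-V/def2-TZVP//B3LYP-D3(BJ)/def2-SVP in the gas phase, all energies are electronic; a barrier counts from the minimum at the reactant end of the path. On the card the middle eight tenths of the barriers run from 28.1 kcal/mol to 31.1 kcal/mol, around a median of 29.3 kcal/mol: that median is the estimate for this reaction. As an estimate for a member left out, the median of the others has a mean absolute error of 1.0 kcal/mol; for 95% of the members it lies within two kcal/mol. Calculated, this reaction's barrier is 29.3 kcal/mol. This barrier lies inside the span in which eight of ten of the card's barriers lie. The estimate came out exactly right, to the tenth; the card's mean error is 1.0 kcal/mol. At the saddle point, C3-N1 measures 2.16 Å to 2.27 Å in eight of ten of the card's reactions; the estimate, their median, is 2.23 Å, the calculated length 2.17 Å, 0.06 Å apart; C3-C7 measures 1.57 Å to 1.67 Å in eight of ten of the card's reactions; the estimate, their median, is 1.63 Å, the calculated length 1.58 Å, 0.05 Å apart; N1-N2 measures 1.77 Å to 1.81 Å in eight of ten of the card's reactions; the estimate, their median, is 1.79 Å, the calculated length 1.78 Å, 0.01 Å apart. The saddle point is early, judged by how far the bond changes have come.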